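`C[c:7]1[cH:9][c:6](O)[nH][c:5]1C`

In this pyrrole a hydroxyl group sits on C6, methyl groups sit on C5 and C7, and C9 carries a hydrogen: `C[c:7]1[cH:9][c:6](O)[nH][c:5]1C>>C[C:7]1=[CH:9][C:6]2(O)N[C:5]12C`. A carbon-carbon bond forms, an aromatic carbon-carbon bond becomes a double bond, two aromatic carbon-carbon bonds become single bonds and two aromatic carbon-nitrogen bonds become single bonds: this pattern the step shares with the other members of its class, steps that start from one molecule, all from two public data sets, all recomputed alike. For the class it counts which bonds change and which of them share an atom, nothing else in the molecule; no member has more than 9 non-hydrogen atoms. The ring has five atoms, and its nitrogen carries a hydrogen and stands between C5 and C6. The other way round from C5 to C6 leads through C7 and C9. Written with localised bonds, the pyrrole has its two double bonds at C5-C7 and C6-C9, with a single bond at C7-C9 between them. C6-C5 forms and joins the two carbons that flank the nitrogen. C5-C7 drops to a single bond, C6-C9 drops to a single bond, and C7-C9 rises to a double bond. New in the product is a pair of fused rings that share the C6-C5 bond: a three-membered ring of C5, C6 and the nitrogen, and a four-membered ring of C5, C6, C9 and C7 with its double bond between C7 and C9. C5 now bears a methyl group, the nitrogen, C6 and C7. C6 bears the hydroxyl group, the nitrogen, C5 and C9. The double bond has a methyl group at its C7 end and a hydrogen at its C9 end. Geometries from B3LYP-D3(BJ)/def2-SVP; on them electronic energies in the gas phase, barriers from the minimum at the reactant end of the path. At B3LYP-D3(BJ)/def2-SVP this step's barrier is 95.1 kcal/mol, at ωB97M-V/def2-TZVP 91.9 kcal/mol: a move by -3.2 kcal/mol. Over 60 steps of the class, computed alike, that change has a median of -2.7 kcal/mol; its middle eight tenths run from -3.5 kcal/mol to -1.8 kcal/mol: this step lies inside that span. A next step of this class computed alike: its barrier at B3LYP-D3(BJ)/def2-SVP plus the class's median, give or take 0.9 kcal/mol, is what to expect at ωB97M-V/def2-TZVP: it held in eight of ten or more of these steps. Two distances for this step: 3.2 kcal/mol between its barriers at B3LYP-D3(BJ)/def2-SVP and at ωB97M-V/def2-TZVP as they stand, 0.5 kcal/mol once the median is added (92.4 kcal/mol): the latter is within the allowance. The 60 steps counted include this step.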